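`Cc1ccc2[c:10]([C:4](=[O:6])[O-:7])[n:1][o:3][c:8]2c1`

How high is the barrier of one reaction across five members that differ in a single group, and which other quantity changes with it from member to member?

One position varies: the carbon of the benzene ring that stands para to the fusion carbon bonded to C10, and it carries a methyl, chloro, methoxy, nitro or fluoro group. The methyl member shows the reaction as drawn: `Cc1ccc2[c:10]([C:4](=[O:6])[O-:7])[n:1][o:3][c:8]2c1>>Cc1ccc([C:10]#[N:1])[c:8]([O-:3])c1.[C:4](=[O:6])=[O:7]`. In all five members the benzene ring is fused to a five-membered ring. That ring contains C10, N1, O3 and C8, and C10 bears the carboxylate carbon C4 with its oxygens O6 and O7. Two bonds break, C4-C10 and N1-O3, and no new atom pair is joined. The carboxylate group leaves as carbon dioxide, `[O:6]=[C:4]=[O:7]`, and the ring opens to `Cc1ccc([C:10]#[N:1])[c:8]([O-:3])c1`, a benzene ring with a cyano group made of C10 and N1 and with the oxide oxygen O3 on C8. The negative charge drawn on O7 in the reactant stands on O3 in the product.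

What differs is the group alone, and it is bonded to no reacting atom. In every product it stands para to the cyano group and meta to the oxide oxygen. Between the group's ring carbon and C8 lies one unsubstituted ring carbon. By the atom bonded to the ring, the members fall into four sets: carbon in the methyl member, oxygen in the methoxy member, nitrogen in the nitro member, `O=C([O-])c1noc2cc([N+](=O)[O-])ccc12`, and a halogen in the chloro and fluoro members. The nitro group alone carries formal charges of its own. Each reactant has one net negative charge.

Three things are open. How high is each barrier? Does the reaction energy change from member to member? Which of the two breaking bonds has come further at the saddle point, and what charges do N1 and O3 carry there?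

For all that comes next, energies are given in electronic energy at ωB97M-V/def2-TZVP//B3LYP-D3(BJ)/ma-def2-SVP (with p functions on hydrogen) in a conductor-like polarizable continuum model of acetonitrile, unless something else is named, and a barrier is counted from the minimum at the reactant end of the path; the geometries were optimised in that medium too. Beginning with the methyl and chloro members, the barrier in electronic energy above the minimum at the reactant end of the path at ωB97M-V/def2-TZVP//B3LYP-D3(BJ)/ma-def2-SVP (with p functions on hydrogen) in a conductor-like polarizable continuum model of acetonitrile for the chloro member, 27.1 kcal/mol, is lower than that for the methyl member, 28.5 kcal/mol. Turning to the methoxy and nitro members, the barrier in electronic energy above the minimum at the reactant end of the path at ωB97M-V/def2-TZVP//B3LYP-D3(BJ)/ma-def2-SVP (with p functions on hydrogen) in a conductor-like polarizable continuum model of acetonitrile for the methoxy member, 27.7 kcal/mol, and that for the nitro member, 26.9 kcal/mol, are about the same. The calculation finds a 26.8 kcal/mol barrier in electronic energy above the minimum at the reactant end of the path at ωB97M-V/def2-TZVP//B3LYP-D3(BJ)/ma-def2-SVP (with p functions on hydrogen) in a conductor-like polarizable continuum model of acetonitrile for the fluoro member. These five values span a range of 1.7 kcal/mol between the lowest and the highest value of the barrier in electronic energy above the minimum at the reactant end of the path at ωB97M-V/def2-TZVP//B3LYP-D3(BJ)/ma-def2-SVP (with p functions on hydrogen) in a conductor-like polarizable continuum model of acetonitrile in the series.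

Now the energy between the two ends of each path. The computed path has a reaction energy for the methyl member of -24.1 kcal/mol in electronic energy between the minima at the two ends of the path at ωB97M-V/def2-TZVP//B3LYP-D3(BJ)/ma-def2-SVP (with p functions on hydrogen) in a conductor-like polarizable continuum model of acetonitrile. Beside it stands a reaction energy for the chloro member of -27.8 kcal/mol in electronic energy between the minima at the two ends of the path at ωB97M-V/def2-TZVP//B3LYP-D3(BJ)/ma-def2-SVP (with p functions on hydrogen) in a conductor-like polarizable continuum model of acetonitrile. Next comes a reaction energy for the methoxy member of -26.6 kcal/mol in electronic energy between the minima at the two ends of the path at ωB97M-V/def2-TZVP//B3LYP-D3(BJ)/ma-def2-SVP (with p functions on hydrogen) in a conductor-like polarizable continuum model of acetonitrile. Then there is a reaction energy for the nitro member of -27.2 kcal/mol in electronic energy between the minima at the two ends of the path at ωB97M-V/def2-TZVP//B3LYP-D3(BJ)/ma-def2-SVP (with p functions on hydrogen) in a conductor-like polarizable continuum model of acetonitrile. Alongside these stands a reaction energy for the fluoro member of -26.9 kcal/mol in electronic energy between the minima at the two ends of the path at ωB97M-V/def2-TZVP//B3LYP-D3(BJ)/ma-def2-SVP (with p functions on hydrogen) in a conductor-like polarizable continuum model of acetonitrile.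

The next question concerns the saddle point itself, and here by bond order is meant the Wiberg bond order in the IAO basis, by charge the IAO charge, at B3LYP-D3(BJ)/ma-def2-SVP (with p functions on hydrogen). The transition state is central in all five members. Which breaking bond has come further? N1-O3 is further along than C4-C10 at the transition state of the methyl member. In numbers, N1-O3 has made 68% of its change in bond order at the transition state of the methyl member, and C4-C10 has made 46% of its change in bond order. For N1-O3 in three other members, N1-O3 has made 66% of its change in bond order at the transition state of the chloro member, N1-O3 has made 67% of its change in bond order at the transition state of the methoxy member, and N1-O3 has made 65% of its change in bond order at the transition state of the nitro member. At the transition state of the fluoro member, C4-C10 is less advanced than N1-O3, and N1-O3 has made 66% of its change in bond order at the transition state of the fluoro member.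

The charges remain, beginning with N1, the atom that ends in the cyano group. The saddle points show N1 with a charge of -0.23 e at the transition state of the methyl member, N1 with a charge of -0.21 e at the transition state of the chloro member and N1 with a charge of -0.23 e at the transition state of the methoxy member. The other two show N1 with a charge of -0.19 e at the transition state of the nitro member and N1 with a charge of -0.21 e at the transition state of the fluoro member. O3 is the atom that bears the negative charge in the product. Here the calculation has O3 with a charge of -0.53 e at the transition state of the methyl member, O3 with a charge of -0.50 e at the transition state of the chloro member and O3 with a charge of -0.52 e at the transition state of the methoxy member. The remaining pair has O3 with a charge of -0.49 e at the transition state of the nitro member and O3 with a charge of -0.51 e at the transition state of the fluoro member.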